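`CC(=O)O[C:9]1=[C:3](C)[CH2:4]C[CH2:1]1>>CC(=O)O[C:9]1=[CH:1]C[CH:4]=[C:3]1C.[H][H]`

`COc1ccccc1[C:9]1=[C:3](C)[CH2:4]C[CH2:1]1>>COc1ccccc1[C:9]1=[CH:1]C[CH:4]=[C:3]1C.[H][H]`

The two reactions drawn here belong to one class: read from left to right, each is a loss of dihydrogen from a five-membered ring (a 1,4-elimination across the ring).

Only one thing separates these two: the group on C9, which is an acetoxy group, bound through its ester oxygen, in the acetoxy member, and a 2-methoxyphenyl group, bound through a ring carbon, in the 2-methoxyphenyl member. The methoxy group of that substituent is on the benzene carbon next to the link to C9. Everything else in the reactants is shared: a cyclopentene ring of five carbons with its double bond at C3-C9, a methyl group on C3, and then C4, an unlabelled methylene and C1 running round the ring back to C9. Bond changes, the same in both members: H4-C4 breaks, C1-H1 breaks, H4-H1 forms. The ring bonds get redrawn as well: C3-C9 drops to a single bond, while C9-C1 and C4-C3 each rise to a double bond. Where the group sits: C9 gains and loses no atom in either reaction, and it is bonded directly to C1, which gives up H1. Products: dihydrogen and a cyclopentadiene that keeps the methyl group on C3, the varied group on C9 and the unlabelled methylene between C1 and C4.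

One set of geometries, from B3LYP-D3(BJ)/def2-SVP, serves both levels; at 1.0 kcal/mol or less a gap counts as too close to call; a barrier means, for both members, the height above the reactant at its lowest located minimum; the kind of energy and the medium stay the same throughout: electronic energy, in the gas phase. The acetoxy member comes to a barrier of 62.2 kcal/mol at B3LYP-D3(BJ)/def2-SVP, the 2-methoxyphenyl member to one of 61.4 kcal/mol; the gap, 0.8 kcal/mol, is too close to call. At ωB97M-V/def2-TZVP one finds a barrier of 66.7 kcal/mol for the acetoxy member and of 65.5 kcal/mol for the 2-methoxyphenyl member; between the two lies a gap of 1.2 kcal/mol, the 2-methoxyphenyl member being the lower. Going from B3LYP-D3(BJ)/def2-SVP to ωB97M-V/def2-TZVP, the barrier of the acetoxy member moves by +4.5 kcal/mol, that of the 2-methoxyphenyl member by +4.1 kcal/mol; the gap, the 2-methoxyphenyl member's barrier less the acetoxy member's, goes from -0.8 kcal/mol to -1.2 kcal/mol: a move of 0.4 kcal/mol. For the 250 pairs counted in this class, which 218 reactions make up, a barrier's move has a median size of 2.8 kcal/mol, a gap's move one of 0.2 kcal/mol, and eight of ten gaps move by no more than 0.3 kcal/mol; where the gap is called at B3LYP-D3(BJ)/def2-SVP, in 75 pairs, the order holds at ωB97M-V/def2-TZVP in 70, turns in none and is too close to call in 5; this pair is among those counted. If a further pair of this class is in question, the gap at B3LYP-D3(BJ)/def2-SVP carries over to ωB97M-V/def2-TZVP as it is, within 0.3 kcal/mol in eight cases of ten; a single barrier is another matter: its median move, 2.8 kcal/mol, is at least twice the gap's, 0.2 kcal/mol; the 0.3 kcal/mol comes from the spread of the gaps' moves and says nothing of the error of either level. The gap of this pair moves by 0.4 kcal/mol, which lies beyond the 0.3 kcal/mol that covers eight cases of ten; the order of the two is too close to call at B3LYP-D3(BJ)/def2-SVP and called at ωB97M-V/def2-TZVP, with the 2-methoxyphenyl member the lower.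

How often such an estimate holds was counted on some computed cases of the class; for further cases it may hold less often.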